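Two bonds have to be made between `[CH2:2]=[S+:9][O-:7]` and `CN(C)C(=O)C[C:1]#[CH:5]`, and you can name their ends at once: C2 and O7 on one side, C1 and C5 on the other. No drawn bond has to break outright. Instead, C2-S9 drops to a single bond and C1-C5 goes from triple to double. Look at the triple bond for a moment. What sits on its two carbons? C5 carries a hydrogen, while C1 carries the methylene that leads to the dimethylamide group. The two carbons are different, and that is what gives you a fork: C2 and O7 can be paired with C1 and C5 in two ways.

Take the substituted carbon at carbon path: `[CH2:2]=[S+:9][O-:7].CN(C)C(=O)C[C:1]#[CH:5]>>CN(C)C(=O)C[C:1]1=[CH:5][O:7][S:9][CH2:2]1`. Here C2-C1 and O7-C5 form, and the product is `CN(C)C(=O)C[C:1]1=[CH:5][O:7][S:9][CH2:2]1`, a ring of five atoms in which C1 is bonded to C2 and C5 to O7. Now the substituted carbon at oxygen path, with the partners crossed: `[CH2:2]=[S+:9][O-:7].CN(C)C(=O)C[C:1]#[CH:5]>>CN(C)C(=O)C[C:1]1=[CH:5][CH2:2][S:9][O:7]1`. Here C2-C5 and O7-C1 form, and the product is `CN(C)C(=O)C[C:1]1=[CH:5][CH2:2][S:9][O:7]1`, again a ring of five atoms, this time with C1 bonded to O7 and C5 to C2. In both rings S9 stays bonded to C2 and to O7. What differs is where the side chain stands: on the ring carbon next to C2 in one product, next to O7 in the other.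

Same starting molecules, two different pairings. What do the new bonds measure at each transition state? And how high does each barrier stand?

On each path the reacting atoms form a ring of five atoms at the transition state. Start with the substituted carbon at carbon path, where the optimised structure has 2.20 Å for C2-C1 and 2.15 Å for O7-C5 at the transition state of the substituted carbon at carbon path. Lengths alone tell you the distance; for the state of the bonding you want bond orders, and by bond order is meant the Wiberg bond order in the IAO basis, at B3LYP-D3(BJ)/def2-SVP. C2-C1 has made 35% of its change in bond order at the transition state of the substituted carbon at carbon path, and O7-C5 has made 28% of its change in bond order. Turn to the substituted carbon at oxygen path, where the saddle point has 2.08 Å for C2-C5 and 2.44 Å for O7-C1 at the transition state of the substituted carbon at oxygen path. What of the bond orders there? C2-C5 has made 40% of its change in bond order, and O7-C1 has made 20% of its change in bond order.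

You now have both transition states in front of you, and the next question is how high they stand. Unless the sentence names something else, read every energy as electronic energy at ωB97M-V/def2-TZVP on geometries from B3LYP-D3(BJ)/def2-SVP in the gas phase and every barrier as measured from the separated molecules. Which barrier goes with which path? In the calculation, from the substituted carbon at oxygen path to the substituted carbon at carbon path the barrier in electronic energy above the separated molecules at ωB97M-V/def2-TZVP//B3LYP-D3(BJ)/def2-SVP in the gas phase goes up by 1.7 kcal/mol, from 20.0 kcal/mol to 21.7 kcal/mol. Set the two paths side by side and you get the verdict of this calculation: the substituted carbon at oxygen path is favoured over the substituted carbon at carbon path, of the paths computed.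

Where do the two transition states stand along their paths? The transition state is early in both paths. Now look inside one of them, on the substituted carbon at oxygen path, with its two new bonds C2-C5 and O7-C1. Which of them has come further? C2-C5 is further along than O7-C1 at the transition state of the substituted carbon at oxygen path. Go back to the two rings from the start. How do the products of the two paths compare? The reaction energy in electronic energy between the separate, relaxed molecules of the two sides at ωB97M-V/def2-TZVP//B3LYP-D3(BJ)/def2-SVP in the gas phase on the substituted carbon at carbon path, -52.3 kcal/mol, is higher than that on the substituted carbon at oxygen path, -54.4 kcal/mol. And the barriers on the method that built the geometries? The barrier in electronic energy above the separated molecules at B3LYP-D3(BJ)/def2-SVP in the gas phase on the substituted carbon at oxygen path, 8.4 kcal/mol, is lower than that on the substituted carbon at carbon path, 10.8 kcal/mol.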